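`[O:7]=[CH2:10].C[C:4]([OH:2])([NH2:6])[CH2:8]N`

Two bonds have to form, C10-C8 and O7-H2, and two have to break, C8-C4 and H2-O2. The hydrogen H2 has to leave O2 for O7, and C8 has to leave C4 for C10. On the side of the reactants stand `[CH2:10]=[O:7]` and `C[C:4]([NH2:6])([OH:2])[CH2:8]N`; on the side of the products stand `C[C:4]([NH2:6])=[O:2]` and `N[CH2:8][CH2:10][OH:7]`. In the drawn structures, C4-O2 rises to a double bond and C10-O7 drops to a single bond.

What has to be known before anyone trusts a number for this step? To begin with, where the structures come from. The saddle point and the minima on both sides were optimised at B3LYP-D3(BJ)/def2-SVP, and at that saddle point six of the seven named atoms form a ring, with a bond that changes lying outside it. Every other level here is a single point on those geometries.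

Three questions stay open. How high does the saddle point stand above the separated molecules? How much energy lies between the two sides? And how much of each answer belongs to the level that was chosen?

Unless something else is named, an energy here is an electronic energy at B3LYP-D3(BJ)/def2-SVP in the gas phase, and a barrier is counted from the separated molecules. For the height, the calculation gives a 46.3 kcal/mol barrier in electronic energy above the separated molecules at B3LYP-D3(BJ)/def2-SVP in the gas phase. For the two sides, it has a reaction energy in electronic energy between the separate, relaxed molecules of the two sides at B3LYP-D3(BJ)/def2-SVP in the gas phase that comes to -22.1 kcal/mol.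

Does a second level give the same height? Take M06-2X/def2-TZVP next. This single point returns a 56.3 kcal/mol barrier in electronic energy above the separated molecules at M06-2X/def2-TZVP//B3LYP-D3(BJ)/def2-SVP in the gas phase. Between the two sides it places a reaction energy in electronic energy between the separate, relaxed molecules of the two sides at M06-2X/def2-TZVP//B3LYP-D3(BJ)/def2-SVP in the gas phase that comes to -21.3 kcal/mol. What separates this barrier from the first one? Going from B3LYP-D3(BJ)/def2-SVP to M06-2X/def2-TZVP//B3LYP-D3(BJ)/def2-SVP, in electronic energy in the gas phase, raises the barrier, counted from the separated molecules, by 9.9 kcal/mol.

One level remains, and the same three questions go to it. Its single point brings a 58.7 kcal/mol barrier in electronic energy above the separated molecules at ωB97M-V/def2-TZVP//B3LYP-D3(BJ)/def2-SVP in the gas phase. For the two sides, there stands a reaction energy in electronic energy between the separate, relaxed molecules of the two sides at ωB97M-V/def2-TZVP//B3LYP-D3(BJ)/def2-SVP in the gas phase that comes to -20.8 kcal/mol. And the distance from the first barrier? Going from B3LYP-D3(BJ)/def2-SVP to ωB97M-V/def2-TZVP//B3LYP-D3(BJ)/def2-SVP, in electronic energy in the gas phase, raises the barrier, counted from the separated molecules, by 12.4 kcal/mol.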